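The diene `C/[CH:7]=[CH:8]/[CH:6]=[CH:2]/Cl` is a chain of four carbons, C7, C8, C6 and C2, drawn with double bonds at C8-C7 and C2-C6. Its two ends carry different groups: C2 bears a chlorine and C7 bears a methyl group, while C8 and C6 bear only hydrogen. The aldehyde `Clc1cccc(C[CH:1]=[O:9])c1` has its carbonyl between C1 and O9. C1 bears a methylene group, which leads to a benzene ring with a chlorine in the meta position.

What can these two molecules make? Each end of the diene takes one end of the carbonyl, and a ring of six atoms closes. On every path C6-C8 rises to a double bond, while C2-C6, C8-C7 and C1-O9 each drop to a single bond.

Which atoms pair up? There are two ways. In `C/[CH:7]=[CH:8]/[CH:6]=[CH:2]/Cl.Clc1cccc(C[CH:1]=[O:9])c1>>C[C@@H:7]1[CH:8]=[CH:6][C@H:2](Cl)[C@H:1](Cc2cccc(Cl)c2)[O:9]1`, which is path 3, C2-C1 and C7-O9 form. Path 4 forms the same two bonds. Path 3 is endo and path 4 is exo. In `C/[CH:7]=[CH:8]/[CH:6]=[CH:2]/Cl.Clc1cccc(C[CH:1]=[O:9])c1>>C[C@H:7]1[CH:8]=[CH:6][C@@H:2](Cl)[O:9][C@@H:1]1Cc1cccc(Cl)c1`, which is path 2, C7-C1 and C2-O9 form. Path 1 forms the same two bonds. Path 2 is exo and path 1 is endo. On all four paths the reacting atoms form a ring of six atoms at the transition state.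

Which path should have the smallest barrier? The forecaster reasoned that the lone pairs of the chlorine on C2 would push density into the diene and raise the nucleophilic character of C7. It thought that C1 would be the electrophilic end of the carbonyl, so C1 should bond to C7 and O9 should close onto C2. The forecaster argued that a carbon bearing both oxygen and chlorine would be stabilized in the forming ring, and that the transition state would already feel some of this benefit. The forecaster reasoned that path 3 and path 4 would run against the polarization of the diene and give a poorer electronic match. The forecaster judged that the benzyl arm would offer little orbital contact, and that the exo path should be slightly easier within each pair. The forecaster expected that path 2 would be lowest, with path 1 next, then path 4, and path 3 highest.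

The level is ωB97M-V/def2-TZVP//B3LYP-D3(BJ)/def2-SVP in the gas phase, the energies are given in electronic energy and a barrier is counted from the separated molecules, unless something else is named. The blind forecast that the barriers would rise in the order path 2, path 1, path 4 and path 3 does not hold: in rising order of the barrier in electronic energy above the separated molecules at ωB97M-V/def2-TZVP//B3LYP-D3(BJ)/def2-SVP in the gas phase: path 3, 19.1 kcal/mol, and path 4, 20.0 kcal/mol, about the same; path 1, 22.3 kcal/mol; path 2, 24.0 kcal/mol.

What do the four transition states look like? The bond orders are of Wiberg's kind, in the IAO basis, at B3LYP-D3(BJ)/def2-SVP. The optimised structure on path 3 has 2.02 Å for C2-C1 and 2.06 Å for C7-O9 at the transition state of path 3, with a synchronicity of 0.82 at the transition state of path 3. Path 4 has 2.07 Å for C2-C1 and 2.03 Å for C7-O9 at the transition state of path 4, with a synchronicity of 0.87 at the transition state of path 4. In the other pairing, path 1 has 1.97 Å for C7-C1 and 2.07 Å for C2-O9 at the transition state of path 1, with a synchronicity of 0.73 at the transition state of path 1. Path 2 has 2.04 Å for C7-C1 and 2.01 Å for C2-O9 at the transition state of path 2, with a synchronicity of 0.81 at the transition state of path 2.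

How do the barriers stand against each other? The barrier in electronic energy above the separated molecules at ωB97M-V/def2-TZVP//B3LYP-D3(BJ)/def2-SVP in the gas phase of path 3 and that of path 4 lie 0.9 kcal/mol apart, which counts as about the same. Path 3 and path 4 lie too close to name a winner. Across the pairings, the barrier in electronic energy above the separated molecules at ωB97M-V/def2-TZVP//B3LYP-D3(BJ)/def2-SVP in the gas phase of path 1 lies 3.2 kcal/mol above that of path 3. Path 2 comes next: the barrier in electronic energy above the separated molecules at ωB97M-V/def2-TZVP//B3LYP-D3(BJ)/def2-SVP in the gas phase of path 3 lies 4.9 kcal/mol below that of path 2.

The level used for the geometries has barriers of its own. Path 3 has an 11.1 kcal/mol barrier in electronic energy above the separated molecules at B3LYP-D3(BJ)/def2-SVP in the gas phase on path 3. Path 4 has a 12.9 kcal/mol barrier in electronic energy above the separated molecules at B3LYP-D3(BJ)/def2-SVP in the gas phase on path 4. Path 1 has a 15.8 kcal/mol barrier in electronic energy above the separated molecules at B3LYP-D3(BJ)/def2-SVP in the gas phase on path 1. Path 2 has an 18.0 kcal/mol barrier in electronic energy above the separated molecules at B3LYP-D3(BJ)/def2-SVP in the gas phase on path 2.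

How far have the forming bonds come? On average the two forming bonds stand at 42% of their change in bond order at the transition state of path 3, and on average the two forming bonds stand at 41% of their change in bond order at the transition state of path 4. For the other pairing, on average the two forming bonds stand at 42% of their change in bond order at the transition state of path 1, and on average the two forming bonds stand at 42% of their change in bond order at the transition state of path 2. Along the path as a whole, the transition state is central in all four paths.

Where do the two forming bonds stand against each other? At the transition state of path 1, C7-C1 is further along than C2-O9. At the transition state of path 2, C7-C1 is further along than C2-O9.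

The products remain. For these, in rising order of the reaction energy in electronic energy between the separate, relaxed molecules of the two sides at ωB97M-V/def2-TZVP//B3LYP-D3(BJ)/def2-SVP in the gas phase: path 2, -32.3 kcal/mol; path 4, -30.5 kcal/mol, and path 3, -30.4 kcal/mol, about the same; path 1, -27.1 kcal/mol. Does the reaction energy go along with the barrier here? Among the four paths, in three of the five pairs that differ in both, the lower barrier in electronic energy above the separated molecules at ωB97M-V/def2-TZVP//B3LYP-D3(BJ)/def2-SVP in the gas phase goes with the higher reaction energy between the separate, relaxed molecules of the two sides, in the other two with the lower: the two do not go one way together.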